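In `C[Si](C)(C)O[C@H]1C[C@:6]2(C)[N:5]=[N:2][C@H:7]1[N:3]=[N:8]2>>C[Si](C)(C)O[C@H]1C[C:6](C)=[N:5][N:2]=[CH:7]1.[N:3]#[N:8]`, a methyl group stands on C6 and a hydrogen on C7, the two bridgehead carbons of the reactant; next to C7 lies a ring carbon bearing a trimethylsilyloxy group, and next to C6 a methylene carbon. Three bridges of two atoms each join C6 to C7: N5 and N2, doubly bonded to each other; N8 and N3, likewise doubly bonded; and the two-carbon bridge. The step drawn here, read from left to right, is a retro-Diels-Alder loss of dinitrogen from the bicyclic adduct of an azine and an alkene. Two bonds break in the same step, C6-N8 and N3-C7. These two cuts release N3 and N8 as dinitrogen, `N#N`, with a triple bond between the two atoms. The other product, `C[C:6]1=[N:5][N:2]=[CH:7][C@@H](O[Si](C)(C)C)C1`, is a single six-membered ring. In that ring C6-N5 rises to a double bond, C7-N2 rises to a double bond, and N2-N5 drops to a single bond. Each former bridgehead now bears one ring double bond to nitrogen, and the two nitrogen atoms N2 and N5 link these double bonds.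
Electronic energies in the gas phase, barriers from the reactant at its lowest located minimum; both levels on geometries from B3LYP-D3(BJ)/def2-SVP. Between M06-2X/def2-TZVP and ωB97M-V/def2-TZVP this step's barrier moves by +1.2 kcal/mol: from 10.7 kcal/mol to 11.9 kcal/mol. For that change the class's median is +1.3 kcal/mol over 376 steps computed alike; eight of ten lie between +1.2 kcal/mol and +1.5 kcal/mol; this step lies at the lower edge of that span. In eight of ten or more of these steps the class's median, added to the barrier at M06-2X/def2-TZVP, gave the barrier at ωB97M-V/def2-TZVP to within 0.2 kcal/mol: on a next step of the class computed alike allow for that much. Taken as it is, this step's barrier at M06-2X/def2-TZVP misses the one at ωB97M-V/def2-TZVP by 1.2 kcal/mol; the class's median added gives a sum of 12.0 kcal/mol, 0.1 kcal/mol away: within the allowance. The 376 steps counted include this step.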